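In the reaction as drawn, `COC(OC)[CH2:3][C:2](=[O:1])[N-:8][Cl:6]>>COC(OC)[CH2:3][N:8]=[C:2]=[O:1].[Cl-:6]`, C2 carries the carbonyl oxygen O1 and the negatively charged nitrogen N8, N8 carries the chlorine Cl6, and C3 is a methylene carbon joined to C2 on one side and to a carbon bearing two methoxy groups on the other.

As drawn, from left to right, this step is a Hofmann rearrangement of an N-haloamide anion to an isocyanate and a halide ion.

Read across the arrow, C3-N8 forms, and C3-C2 and N8-Cl6 break in the same step. The methylene carbon C3 thus changes its partner from C2 to N8, and C2-N8 rises to a double bond. As drawn, the formal negative charge stands on N8 on the left and on the chloride on the right. Three questions are open from the structures alone. How far has each of these bonds come at the saddle point? Does the path pass through an intermediate? Which atoms hold the negative charge at the saddle point?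

The optimised saddle point has lengths of 2.04 Å for C3-N8 and 1.72 Å for C3-C2 and 2.52 Å for N8-Cl6 at the transition state. The ends of the path supply the comparison: a C3-C2 distance of 1.54 Å and an N8-Cl6 distance of 1.82 Å at the reactant end of the path, and a C3-N8 distance of 1.44 Å at the product end of the path.

Progress along the path needs a measure, and here charges are IAO charges and bond orders are Wiberg bond orders in the IAO basis, at B3LYP-D3(BJ)/ma-def2-SVP (with p functions on hydrogen). N8-Cl6 has made 72% of its change in bond order at the transition state; C3-C2 has made 40% of its change in bond order, and C3-N8 has made 30% of its change in bond order. Along the path C3-N8 lags behind N8-Cl6, and along the path N8-Cl6 changes before C3-C2. The three forming and breaking bonds have made 47% of their change in bond order on average at the transition state, and this is a central transition state. Along the path the bonds change in one stage.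

Now the negative charge. The calculation places a charge of -0.15 e on Cl6 at the reactant end of the path and a charge of -0.77 e on Cl6 at the transition state. For the nitrogen, the corresponding entries are a charge of -0.54 e on N8 at the reactant end of the path and a charge of -0.32 e on N8 at the transition state.

How high is this saddle point, and where does the step end? The level here is ωB97M-V/def2-TZVP//B3LYP-D3(BJ)/ma-def2-SVP (with p functions on hydrogen) in a conductor-like polarizable continuum model of water and the kind of energy electronic energy, save where another is named; a barrier is measured from the reactant at its lowest located minimum; the geometries were optimised in that medium too. The calculation gives a barrier of 23.5 kcal/mol above the reactant at its lowest located minimum, in electronic energy at ωB97M-V/def2-TZVP//B3LYP-D3(BJ)/ma-def2-SVP (with p functions on hydrogen) in a conductor-like polarizable continuum model of water. The step closes with a reaction energy of -34.2 kcal/mol between the separate, relaxed molecules of the two sides, in electronic energy at ωB97M-V/def2-TZVP//B3LYP-D3(BJ)/ma-def2-SVP (with p functions on hydrogen) in a conductor-like polarizable continuum model of water.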